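Take this step: `CC(=O)[C:2](=[CH:4]/[CH:7]=[CH2:6])/[CH:9]=[CH:3]\[CH3:10]>>CC(=O)[C:2](/[CH:4]=[CH:7]\[CH3:6])=[CH:9]/[CH:3]=[CH2:10]`. What sits at the reacting atoms? C10 is a methyl carbon carrying H10, C6 is a methylene end, and an acetyl group sits on C2, midway along the chain between them. Count from C10 through C3, C9, C2, C4 and C7 to C6 and you reach seven atoms. H10-C10 breaks and H10-C6 forms, while C3-C9, C2-C4 and C7-C6 drop to single bonds and C10-C3, C9-C2 and C4-C7 rise to double bonds. The step drawn here, read from left to right, is a [1,7]-sigmatropic hydrogen shift.

How high should the climb be? The forecaster reasoned that the ends C10 and C6 must fold toward each other at some cost in conjugation. The forecaster thought the cis chain should make that feasible. The forecaster expected the acetyl group to stabilise the transition state and to bring the barrier somewhat below that of a bare triene. And the two ends of the step? The forecaster mistook reactant and product for isomers of one skeleton with the methyl moved from end to end, when they are in fact the same compound. The forecaster expected a very small energy difference with the product marginally lower.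

So fix the convention now. Barriers are counted from the reactant at its lowest located minimum; unless something else is named they are given in electronic energy, in the gas phase, at ωB97M-V/def2-TZVP//B3LYP-D3(BJ)/def2-SVP. The calculation gives a barrier in electronic energy above the reactant at its lowest located minimum at ωB97M-V/def2-TZVP//B3LYP-D3(BJ)/def2-SVP in the gas phase that comes to 28.1 kcal/mol. The blind forecast of 24.0 kcal/mol for the barrier in electronic energy above the reactant at its lowest located minimum at ωB97M-V/def2-TZVP//B3LYP-D3(BJ)/def2-SVP in the gas phase came out 4.1 kcal/mol too low.

But which energy do you mean? Zero-point energy is the vibrational energy that a molecule keeps even at absolute zero. With that term included you reach a barrier in electronic energy with zero-point energy above the reactant at its lowest located minimum at ωB97M-V/def2-TZVP//B3LYP-D3(BJ)/def2-SVP in the gas phase that comes to 26.1 kcal/mol. Enthalpy comes next, as a barrier in enthalpy above the reactant at its lowest located minimum at ωB97M-V/def2-TZVP//B3LYP-D3(BJ)/def2-SVP in the gas phase that comes to 25.1 kcal/mol. Then you arrive at a barrier in free energy (harmonic, 1 atm) above the reactant at its lowest located minimum at ωB97M-V/def2-TZVP//B3LYP-D3(BJ)/def2-SVP in the gas phase that comes to 27.5 kcal/mol. Treat the low modes separately and you get a barrier in free energy (low modes after Grimme, 1 atm) above the reactant at its lowest located minimum at ωB97M-V/def2-TZVP//B3LYP-D3(BJ)/def2-SVP in the gas phase that comes to 27.3 kcal/mol. Change the standard state and you read a barrier in free energy (low modes after Grimme, 1 M) above the reactant at its lowest located minimum at ωB97M-V/def2-TZVP//B3LYP-D3(BJ)/def2-SVP in the gas phase that comes to 27.3 kcal/mol.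

Now change the method alone. Keeping the structures of the saddle point and of the minima on both sides as B3LYP-D3(BJ)/def2-SVP gave them, the barrier in electronic energy above the reactant at its lowest located minimum in the gas phase is 20.8 kcal/mol at B3LYP-D3(BJ)/def2-SVP, 23.4 kcal/mol at B3LYP/6-31G(d), 20.7 kcal/mol at PBE0-D3(BJ)/def2-TZVP, 26.0 kcal/mol at ωB97X-D/def2-TZVP and 28.1 kcal/mol at ωB97M-V/def2-TZVP.

And solvent? For toluene, going from the gas phase to the SMD (solvation model based on density) continuum model of toluene at B3LYP-D3(BJ)/def2-SVP, in electronic energy, moves the barrier, counted from the reactant at its lowest located minimum, by 0.3 kcal/mol, which counts as about the same. For acetonitrile, going from the gas phase to the SMD (solvation model based on density) continuum model of acetonitrile at B3LYP-D3(BJ)/def2-SVP, in electronic energy, moves the barrier, counted from the reactant at its lowest located minimum, by 0.5 kcal/mol, which counts as about the same.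

Where does the step lead? The path ends with a reaction energy in electronic energy between the minima at the two ends of the path at ωB97M-V/def2-TZVP//B3LYP-D3(BJ)/def2-SVP in the gas phase that comes to -0.2 kcal/mol. Next comes a reaction energy in electronic energy between the separate, relaxed molecules of the two sides at ωB97M-V/def2-TZVP//B3LYP-D3(BJ)/def2-SVP in the gas phase that comes to 0.0 kcal/mol. The blind forecast of -1.0 kcal/mol for the reaction energy in electronic energy between the separate, relaxed molecules of the two sides at ωB97M-V/def2-TZVP//B3LYP-D3(BJ)/def2-SVP in the gas phase came out 1.0 kcal/mol too low, which counts as a hit.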